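Structures first, for later me: `C/[CH:8]=[CH:1]/[CH:9]=[CH2:4].CC(C)OC[CH:7]=[O:6]>>CC(C)OC[C@H:7]1[CH2:4][CH:9]=[CH:1][C@H:8](C)[O:6]1`. C8 carries a methyl group, and its partner at the far end of the diene, C4, is a plain methylene end. C7 is the aldehyde carbon, with O6 as its oxygen, and next to C7 sits a methylene that bears an isopropoxy group. Reading the two sides against each other, C4-C7 and C8-O6 form, and these two new bonds close a six-membered ring that contains O6. C9-C1 rises to a double bond, while C4-C9, C1-C8 and C7-O6 each drop to a single bond.

The step drawn here, read from left to right, is a hetero-Diels-Alder reaction of a diene with a heterodienophile. The saddle point in question is the exo one.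

So how high is this step, and how many different numbers can go by the name of its barrier? Where does the step end up?

Convention for these notes: the level is ωB97M-V/def2-TZVP//B3LYP-D3(BJ)/def2-SVP in the gas phase, the energies are given in electronic energy and a barrier is counted from the separated molecules, unless something else is named. The calculation finds a barrier that comes to 20.7 kcal/mol in electronic energy above the separated molecules at ωB97M-V/def2-TZVP//B3LYP-D3(BJ)/def2-SVP in the gas phase.

Now walk through the kinds of energy, one at a time. With zero-point energy, the same saddle point carries a barrier that comes to 23.1 kcal/mol in electronic energy with zero-point energy above the separated molecules at ωB97M-V/def2-TZVP//B3LYP-D3(BJ)/def2-SVP in the gas phase. Taken as a shift, going from electronic energy to electronic energy with zero-point energy at B3LYP-D3(BJ)/def2-SVP in the gas phase raises the barrier, counted from the separated molecules, by 2.4 kcal/mol. Enthalpy is the next stop, and there the step has a barrier that comes to 22.1 kcal/mol in enthalpy above the separated molecules at ωB97M-V/def2-TZVP//B3LYP-D3(BJ)/def2-SVP in the gas phase.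

The free energy of activation is the free-energy gap between the saddle point and the starting molecules at a stated temperature and standard state, with thermal motion included.

In free energy with harmonic modes, the step has a barrier that comes to 36.5 kcal/mol in free energy (harmonic, 1 atm) above the separated molecules at ωB97M-V/def2-TZVP//B3LYP-D3(BJ)/def2-SVP in the gas phase. As a shift, going from electronic energy to free energy (harmonic, 1 atm) at B3LYP-D3(BJ)/def2-SVP in the gas phase raises the barrier, counted from the separated molecules, by 15.8 kcal/mol.

What do the low modes do to this figure? Treated after Grimme, they give a barrier that comes to 37.2 kcal/mol in free energy (low modes after Grimme, 1 atm) above the separated molecules at ωB97M-V/def2-TZVP//B3LYP-D3(BJ)/def2-SVP in the gas phase.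

The standard state is the remaining choice. The harmonic treatment at the other standard state gives a barrier that comes to 34.6 kcal/mol in free energy (harmonic, 1 M) above the separated molecules at ωB97M-V/def2-TZVP//B3LYP-D3(BJ)/def2-SVP in the gas phase. The Grimme treatment there gives a barrier that comes to 35.3 kcal/mol in free energy (low modes after Grimme, 1 M) above the separated molecules at ωB97M-V/def2-TZVP//B3LYP-D3(BJ)/def2-SVP in the gas phase.

Now the far end of the path. The step has a -25.9 kcal/mol reaction energy in electronic energy between the minima at the two ends of the path at ωB97M-V/def2-TZVP//B3LYP-D3(BJ)/def2-SVP in the gas phase. The path shows a -23.1 kcal/mol reaction energy in electronic energy between the minima at the two ends of the path at B3LYP-D3(BJ)/def2-SVP in the gas phase.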